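`CO[B:4](OC)[CH2:9][C:2]#[CH:8].FC(F)(F)[CH:5]=[O:7]>>CO[B:4](OC)[O:7][C@H:5](C(F)(F)F)[CH:8]=[C:2]=[CH2:9]`

`CO[B:4](OC)[CH2:9][C:2]#[CH:8].[CH2:5]=[O:7]>>CO[B:4](OC)[O:7][CH2:5][CH:8]=[C:2]=[CH2:9]`

The two reactions shown share their class: either one, taken from left to right as drawn, is a propargylboration of an aldehyde, in which the far end of the triple bond takes the carbonyl carbon over a ring of six.

Same in both: the left-hand side holds the boron compound `[CH:8]#[C:2][CH2:9][B:4](OC)OC`, where B4 carries two methoxy groups and the methylene carbon C9, and C9 is joined to the terminal alkyne unit of C2 and C8. Its partner is an aldehyde with C5 double-bonded to O7: `[O:7]=[CH:5]C(F)(F)F` in the trifluoromethyl member, `[CH2:5]=[O:7]` in the hydrogen member. The right-hand side is a single molecule: `[CH2:9]=[C:2]=[CH:8][C@H:5]([O:7][B:4](OC)OC)C(F)(F)F` for the trifluoromethyl member, `[CH2:9]=[C:2]=[CH:8][CH2:5][O:7][B:4](OC)OC` for the hydrogen member. Each has an allene chain of C8, C2 and C9, with C8 attached to C5, C5 to O7 and O7 to B4, and B4 now bears three oxygens. Two bonds are new, C8-C5 and B4-O7. C9-B4 is lost. C8-C2 drops to a double bond, C2-C9 rises to a double bond and O7-C5 drops to a single bond.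

The changed group stands on C5, an atom whose bonds change. On the left-hand side, the carbonyl carbon C5 carries a trifluoromethyl group in the trifluoromethyl member and a hydrogen in its place in the hydrogen member. On the right-hand side that group stands on the same atom, now bonded to C8 and O7.

A reaction energy is, for both members, the difference between the separate, relaxed molecules of the two sides, left-hand side subtracted from right-hand side; which member has the lower, that is the more negative, reaction energy is said only for differences above 1.0 kcal/mol; the reaction energies compared come from the single level B3LYP-D3(BJ)/def2-SVP, for the gas phase; the same structures, optimised at B3LYP-D3(BJ)/def2-SVP, are used for both kinds of energy, and the harmonic frequencies come from that level; in the free energies the temperature is 298.15 K and each molecule is an ideal gas at 1 atm; a product that is one molecule has less free motion than the two reactants had, and only the free energy counts that loss of entropy.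

In electronic energy, -57.4 kcal/mol is computed as the reaction energy of the trifluoromethyl member, -53.0 kcal/mol as that of the hydrogen member; the difference comes to 4.4 kcal/mol, and the lower value belongs to the trifluoromethyl member.

The reaction energies in free energy are -41.9 kcal/mol (the trifluoromethyl member) and -38.2 kcal/mol (the hydrogen member): the trifluoromethyl member is lower in reaction energy by 3.7 kcal/mol.

Run the hydrogen member's reaction forwards and the trifluoromethyl member's backwards, on paper: the energy of that exchange is the hydrogen member's reaction energy less the trifluoromethyl member's.

The trifluoromethyl member's reaction energy shifts by +15.5 kcal/mol between electronic energy and free energy; the hydrogen member's shifts by +14.8 kcal/mol; with its sign, the difference is +4.4 kcal/mol before and +3.7 kcal/mol after the change, 0.7 kcal/mol apart.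

In this class, where 37 pairs of 41 reactions are counted, one reaction energy shifts by 16.4 kcal/mol and a pair's difference by 1.0 kcal/mol (median sizes); in eight pairs out of ten the difference changes by 1.3 kcal/mol at most; a lower member is named in electronic energy in 26 pairs; in free energy that member stays lower in 23, gives way in none, and the call is too close in 3; this pair is one of the pairs counted for the class.

In the case of one more pair from this class, take the difference in free energy to be its value in electronic energy: within 1.3 kcal/mol of that value eight times out of ten; the ranking is kept in 23 of 26 ranked pairs; for a single reaction energy the median shift is 16.4 kcal/mol: at least twice a difference's 1.0 kcal/mol; the accuracy of the harmonic treatment is not what these counts test.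

This pair's own difference changes by 0.7 kcal/mol between the two settings, within the rule's 1.3 kcal/mol; the ranking is the same both times: the trifluoromethyl member lies lower in electronic energy and in free energy.

How often such an estimate holds was counted on some computed cases of the class; for further cases it may hold less often.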